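`Clc1ccc([C:7]#[N+:6][S-:5])cc1.CCO[C:2]#[CH:4]`

Notes on this one, reading the drawing first: a para-chlorophenyl ring sits on C7 of the nitrile sulfide, an ethoxy group sits on C2 of the alkyne, and C4, the other alkyne carbon, carries a hydrogen; the whole step is `Clc1ccc([C:7]#[N+:6][S-:5])cc1.CCO[C:2]#[CH:4]>>CCO[c:2]1[s:5][n:6][c:7](-c2ccc(Cl)cc2)[cH:4]1`.

The step drawn here, read from left to right, is a 1,3-dipolar cycloaddition of a nitrile sulfide to an alkyne.

Left side, first molecule: the nitrile sulfide is an open chain of S5, N6 and C7, with a formal minus charge on S5, a formal plus charge on N6 and a triple bond between N6 and C7. Left side, second molecule: ethoxyacetylene, whose triple bond joins C2 and C4. The right side holds one neutral molecule, an isothiazole, which is a five-membered ring.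

Two bonds are new on the product side. C7-C4 forms between the aryl-bearing carbon of the dipole and the hydrogen-bearing alkyne carbon. S5-C2 forms between the sulfur and the ethoxy-bearing alkyne carbon. The opposite pairing of the ends gives a different regioisomer and is a different step from the one drawn. No bond is gone outright. C7-N6 and C4-C2 are each drawn triple on the left, and each is a double bond in a Kekulé drawing of the product. The formal charges on S5 and N6 have no counterpart on the right.

Both reaction energies are differences between the separate, relaxed molecules of the two sides, product side less reactant side; the geometries, the harmonic frequencies and the energies all come from one level, B3LYP-D3(BJ)/def2-SVP in the gas phase; in this class two molecules become one; each species counts as an ideal gas at 1 atm, 298.15 K. The correction of this step is +17.2 kcal/mol: its reaction energy is -86.8 kcal/mol in electronic energy and -69.6 kcal/mol in free energy. +14.3 kcal/mol is the entropy term by itself: two freely moving molecules have become one, which trades translation and rotation for vibration; the rest of the correction, +2.9 kcal/mol, is zero-point energy and thermal enthalpy. Across all classes, over 22,021 computed steps in which two molecules become one (none larger than 28 non-hydrogen atoms), the correction has a median of +18.1 kcal/mol, and four in five lie between +16.1 kcal/mol and +19.7 kcal/mol; so a step of no known class is estimated by its electronic reaction energy plus 18.1 kcal/mol, with 2.0 kcal/mol as the margin. That margin comes from the classes counted, most of them cycloadditions, and does not hold for every class: many steps that join two molecules add only about 15 kcal/mol. Within the class, over 396 counted steps, the correction has its median at +17.4 kcal/mol; +15.9 kcal/mol to +19.4 kcal/mol holds four of five; the step told here stands inside that range. To estimate the reaction energy in free energy of a further step of this class, add 17.4 kcal/mol to its electronic reaction energy and allow 2.0 kcal/mol, as far as that range reaches from the median; the two margins come from how far the corrections scatter; the error of the level itself is in neither. On this step, by the count of molecules alone, -86.8 kcal/mol plus 18.1 kcal/mol gives -68.7 kcal/mol, 0.9 kcal/mol from the computed -69.6 kcal/mol: inside the count's margin of 2.0 kcal/mol. By the class's rule the estimate is -86.8 kcal/mol plus 17.4 kcal/mol, or -69.4 kcal/mol: a gap of 0.2 kcal/mol to the computed -69.6 kcal/mol, inside that rule's margin of 2.0 kcal/mol; the nearer estimate is the class's.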